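What path does the step `CC(=O)N(C)C[CH2:4][C:5](=O)[CH:2]=[N+:7]=[N-:8]>>CC(=O)N(C)C[CH2:4][CH:2]=[C:5]=O.[N:7]#[N:8]` follow, where does its transition state lie, and in what order do its bonds change?

The reactant `CC(=O)N(C)C[CH2:4][C:5](=O)[CH:2]=[N+:7]=[N-:8]` has its reacting atoms at one end of the chain. C5 is a carbonyl carbon with three neighbours: its oxygen, the methylene carbon C4 and the diazo carbon C2. C2 carries one hydrogen and the diazo nitrogens N7 and N8, with a formal positive charge drawn on N7 and a formal negative charge on N8. C4 carries two hydrogens and is joined through a second methylene group to the amide nitrogen, which bears a methyl group and an acetyl group.

Set against the right-hand side, the drawing names the changes. C4-C2 forms. C4-C5 breaks. C2-N7 breaks, and N7 and N8 leave as `N#N`. The remaining atoms make up `CC(=O)N(C)C[CH2:4][CH:2]=[C:5]=O`, in which C5-C2 rises to a double bond and C5 keeps its oxygen. So C4 changes partner: on the left it is bonded to C5, on the right to C2.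

The step drawn here, read from left to right, is a Wolff rearrangement.

What the drawing leaves open is the height of the path and the timing of these changes. Here the level is B3LYP-D3(BJ)/def2-SVP in the gas phase, energies are told in electronic energy and a barrier is measured from the minimum at the reactant end of the path, save where something else is named. In addition, by bond order is meant the Wiberg bond order in the IAO basis, by charge the IAO charge. The path has a single stage.

Where on the way does the transition state lie? The transition state is reached at 35% of the stretch of the path in which the bonds change. And how far have the changing bonds come there? At the transition state the three forming and breaking bonds stand, on average, at 39% of their change in bond order; under 40% counts as early and over 60% as late, so it is early; the per cent of the stretch measures something else, the place on the way. With C2 and C4 in view, at 35% of the stretch of the path in which the bonds change, the electronic energy at B3LYP-D3(BJ)/def2-SVP in the gas phase is 43.2 kcal/mol above the minimum at the reactant end of the path, with C4-C2 at 2.22 Å (bond order 0.18), C4-C5 at 1.59 Å (0.80), C2-N7 at 2.10 Å (0.26).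

Which bond has come further at this saddle point, C2-N7 or C4-C2? At the transition state, C2-N7 is further along than C4-C2. And C2-N7 beside C4-C5? At the transition state, C2-N7 is further along than C4-C5.

How high is this saddle point? The calculation gives a 43.2 kcal/mol barrier at B3LYP-D3(BJ)/def2-SVP in the gas phase, in electronic energy, above the minimum at the reactant end of the path. Beside it stands a 34.4 kcal/mol barrier at ωB97M-V/def2-TZVP//B3LYP-D3(BJ)/def2-SVP in the gas phase, in electronic energy, above the minimum at the reactant end of the path.

Do the bonds change together or one after the other? Along the path C4-C2 lags behind C2-N7, and along the path C4-C5 lags behind C2-N7. Bond by bond, C2-N7 has made half of its change by 17% of the stretch of the path in which the bonds change, C4-C2 has made half of its change by 61% of that stretch, and C4-C5 has made half of its change by 59% of that stretch.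

Toward the close of the stretch in which the bonds change, how far has C4 passed from C5 to C2? At 97% of the stretch of the path in which the bonds change, the electronic energy at B3LYP-D3(BJ)/def2-SVP in the gas phase is 0.2 kcal/mol above the minimum at the reactant end of the path, with C4-C2 at 1.57 Å (bond order 0.89), C4-C5 at 2.13 Å (0.10), C2-N7 at 2.93 Å (0.00). From the point at 97% of that stretch the energy has 21.0 kcal/mol yet to fall to the minimum at the product end of the path. The step as a whole has a -20.8 kcal/mol reaction energy at B3LYP-D3(BJ)/def2-SVP in the gas phase, in electronic energy, between the minima at the two ends of the path. On the same geometries the more reliable ωB97M-V/def2-TZVP gives this step a reaction energy of -30.8 kcal/mol.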